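The bonds to be made and broken are named by the atom labels of `O=[c:6]1[o:3][n:8][c:1](-[c:9]2ccccc2C2OCCO2)[o:7]1>>O=[C:6]=[O:3].c1cc[c:9]([N:8]=[C:1]=[O:7])c(C2OCCO2)c1`. C9-N8 forms. C9-C1, N8-O3 and C6-O7 break. The step drawn here, read from left to right, is a loss of carbon dioxide from a dioxazolone to an isocyanate (the Lossen type). The ring of the dioxazolone is five-membered and consists of two carbons, two oxygens and one nitrogen. Its atoms run C6, O3, N8, C1, O7 and back to C6. C6 is a carbonyl carbon: it bears one oxygen outside the ring and is bonded to the ring oxygens O3 and O7. N8 carries no hydrogen and no substituent outside the ring. C1 is the ring carbon that bears the aryl group, and C9 is the benzene carbon attached to it. The benzene carbon next to C9 carries a cyclic acetal. This group is a five-membered dioxolane ring, whose two oxygens flank the carbon attached to the benzene ring. The product side holds two separate molecules, and no atom on either side of the reaction carries a formal charge. The two ring cuts separate C6 and O3 from N8, C1 and O7. The smaller product is carbon dioxide, in which C6 is flanked by its former carbonyl oxygen and by O3, and O3-C6 rises to a double bond. The larger product is the aryl isocyanate. C9 passes from C1 to N8, C1 becomes the central carbon of the isocyanate group between N8 and O7, and C1-O7 rises to a double bond. By reaction energy is meant the difference between the separate, relaxed molecules of the two sides; all energies are electronic energies in the gas phase; both levels are run on one set of geometries, from B3LYP-D3(BJ)/def2-SVP. The reaction energy of this step is -43.3 kcal/mol at B3LYP-D3(BJ)/def2-SVP, -47.3 kcal/mol at B3LYP-D3(BJ)/def2-TZVP; that is a shift of -4.0 kcal/mol. Within the class, over 256 counted steps, the shift has its median at -3.9 kcal/mol; -4.5 kcal/mol to -3.5 kcal/mol holds eight of ten; this step is among those counted and lies inside that span. On a further step of the class, take 3.9 kcal/mol off the value at B3LYP-D3(BJ)/def2-SVP, and the result estimates its reaction energy at B3LYP-D3(BJ)/def2-TZVP, allowing 0.6 kcal/mol (how far the span above reaches from its median); the margin tells how well the one level can stand in for the other in this class, not how accurate either is. On this step: -43.3 kcal/mol less 3.9 kcal/mol gives -47.2 kcal/mol; at B3LYP-D3(BJ)/def2-TZVP the calculation gives -47.3 kcal/mol; the difference, 0.1 kcal/mol, is inside the margin.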